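Let us start with what we have on the board: `C=[C:4]1[O:6][C:2](=O)[C@:7]1(C)c1ccccn1`, a molecule with a four-membered ring of one oxygen and three carbons. Going round the ring we meet C2, which carries a carbonyl oxygen, then O6, then C4, which carries a methylene end, then C7, which carries a methyl group and a pyridine ring. That gives us four ring bonds, and two ways of cutting the ring across into two fragments.

One way is `C=[C:4]1[O:6][C:2](=O)[C@:7]1(C)c1ccccn1>>C=[C:4]=[O:6].C[C:7](c1ccccn1)=[C:2]=O`. Here C7-C4 and C2-O6 break. C7-C2 rises to a double bond, O6-C4 rises to a double bond, and we are left with two ketenes: the parent one, and one that bears the methyl group and the pyridine ring.

The other way is `C=[C:4]1[O:6][C:2](=O)[C@@:7]1(C)c1ccccn1>>C=[C:4]=[C:7](C)c1ccccn1.O=[C:2]=[O:6]`. The reactant is drawn here as the mirror image of the one above, but either enantiomer can take either path. Now C7-C2 and O6-C4 break. C2-O6 rises to a double bond, C7-C4 rises to a double bond, and carbon dioxide departs from the rest of the skeleton. Look at C4: on one path it leaves with O6, on the other it stays with C7. The pair of bonds cut on one path is the pair kept on the other.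

Before we ask anything of these bonds, we need a convention: the bond orders are of Wiberg's kind, in the IAO basis, at B3LYP-D3(BJ)/def2-SVP. Now the open questions. At each transition state, how far have the two breaking bonds come? How high does each saddle point stand? And in what do the two transition states differ?

Take the ketene path and its two ring bonds. C7-C4 has covered 37% of the way to its product bond order at the transition state of the loss of a ketene path, and C2-O6 has covered 87% of the way to its product bond order. For the pair as a whole, the two breaking bonds have made 62% of their change in bond order on average.

Now we turn to the carbon dioxide path. C7-C2 has covered 47% of the way to its product bond order at the transition state of the loss of carbon dioxide path, and O6-C4 has covered 76% of the way to its product bond order. For this pair, the two breaking bonds have made 61% of their change in bond order on average.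

So how high are the two saddle points? For all the energies we write up here, unless something else is named, an energy here is an electronic energy at ωB97M-V/def2-TZVP on geometries from B3LYP-D3(BJ)/def2-SVP in the gas phase, and a barrier is counted from the reactant at its lowest located minimum. Setting the two paths side by side, going from the loss of a ketene path to the loss of carbon dioxide path raises the barrier in electronic energy above the reactant at its lowest located minimum at ωB97M-V/def2-TZVP//B3LYP-D3(BJ)/def2-SVP in the gas phase by 1.2 kcal/mol, from 50.2 kcal/mol to 51.4 kcal/mol. Here is the verdict of the calculation: the loss of a ketene path is favoured over the loss of carbon dioxide path, of the paths computed. Only some of the levels tried name the same winner, and this verdict stands at ωB97M-V/def2-TZVP.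

What sets the two transition states apart? We can begin with the overall progress of the breaking bonds: the mean share of their change in bond order that the two breaking bonds have made at the transition state of the loss of a ketene path, 62%, and that at the transition state of the loss of carbon dioxide path, 61%, are about the same. How evenly does each pair move? The synchronicity at the transition state of the loss of carbon dioxide path, 0.77, is larger than that at the transition state of the loss of a ketene path, 0.60. Which bond of each pair has come further? On the ketene side, C2-O6 is further along than C7-C4 at the transition state of the loss of a ketene path, and on the other side, O6-C4 is further along than C7-C2 at the transition state of the loss of carbon dioxide path. Where do the saddle points stand along their paths? The transition state is late in both paths.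

And what about the far ends, the separate molecules on each product side? The reaction energy in electronic energy between the separate, relaxed molecules of the two sides at ωB97M-V/def2-TZVP//B3LYP-D3(BJ)/def2-SVP in the gas phase on the loss of a ketene path, 26.1 kcal/mol, is higher than that on the loss of carbon dioxide path, -0.6 kcal/mol.

We finish with one more look at the barriers: the barrier in electronic energy above the reactant at its lowest located minimum at B3LYP-D3(BJ)/def2-SVP in the gas phase on the loss of a ketene path, 48.2 kcal/mol, and that on the loss of carbon dioxide path, 47.6 kcal/mol, are about the same.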